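`CC(C)[C-:4]([N+:2](C)=[CH2:10])[CH:5]=[C:8](C)[CH3:6]`

H6-C10 has to be made and H6-C6 has to be broken in `CC(C)[C-:4]([N+:2](C)=[CH2:10])[CH:5]=[C:8](C)[CH3:6]>>CC(C)/[C:4]([N:2](C)[CH3:10])=[CH:5]/[C:8](C)=[CH2:6]`.

As drawn, from left to right, this step is a [1,6] shift of hydrogen from a methyl group, cis to the dipole on the far carbon of the vinyl group, to the methylene end of a vinyl azomethine ylide, giving an N-methyl-1-aminodiene.

What is the reactant? It is an overall neutral molecule with two formal charges, plus on N2 and minus on C4. N2 bears a methyl group, a double bond to the methylene carbon C10 and a single bond to C4. C4 also bears an isopropyl group and C5, and C5 is double-bonded to C8. C8 bears two methyl groups, and C6 is one of them.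

What is the product? It is an uncharged diene whose chain runs C6, C8, C5, C4, with N2 and the isopropyl group on C4. N2 bears two methyl groups, and C10 is one of them. C8 bears one methyl group. N2 and C8 are drawn cis across C5-C4.

What happens at the two ends of the hydrogen's path? H6 passes from C6 to C10. C6 starts as a methyl carbon and ends as a methylene carbon, and C10 starts as a methylene carbon and ends as a methyl carbon.

Which other bonds change as drawn? C5-C4 rises to a double bond, and C6-C8 rises to a double bond. C8-C5 drops to a single bond, and N2-C10 drops to a single bond.

The two levels differ in how the energy is computed, not in the structures: the geometries are those of B3LYP-D3(BJ)/def2-SVP; a reaction energy is the difference between the reactant and the product, each at its lowest located minimum; all energies are electronic energies in the gas phase.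

At M06-2X/def2-TZVP this step's reaction energy is -22.8 kcal/mol; at ωB97M-V/def2-TZVP it is -24.9 kcal/mol, a shift of -2.1 kcal/mol.

In this class, with 127 steps counted, the same change of level shifts the reaction energy by -1.7 kcal/mol in the median, by -2.6 kcal/mol to -1.0 kcal/mol in eight of ten; this step, one of those counted, lies inside that span.

On a further step of the class, take 1.7 kcal/mol off its reaction energy at M06-2X/def2-TZVP to estimate the one at ωB97M-V/def2-TZVP, usually to within 0.9 kcal/mol, as far as that span reaches from the median; such a margin covers the move from one level to the other and says nothing of the error left at the second; in this class the margin exceeds half of the median shift (0.9 kcal/mol against 1.7 kcal/mol): eight of ten counted steps shift the same way, by anything from -2.6 kcal/mol to -1.0 kcal/mol, so the rule gives the direction rather than the size.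

Worked on this step, -22.8 kcal/mol less 1.7 kcal/mol makes -24.5 kcal/mol; the value computed at ωB97M-V/def2-TZVP is -24.9 kcal/mol, a gap of 0.4 kcal/mol, inside the margin; taken over unchanged, the value at M06-2X/def2-TZVP would lie 2.1 kcal/mol from the one at ωB97M-V/def2-TZVP.

How often such an estimate holds was counted on some computed cases of the class; for further cases it may hold less often.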